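The bonds to be made and broken are read from `N#CC/[CH:7]=[S+:9]/[O-:8].C[C:6]#[C:2]c1ccoc1>>C[C:6]1=[C:2](c2ccoc2)[C@@H:7](CC#N)[S:9][O:8]1`. Two bonds form, C7-C2 and O8-C6, and no bond is broken outright. C7-S9 drops to a single bond. C2-C6, a triple bond on the left, stands as a double bond on the right. S9-O8 is drawn as a single bond on both sides. On the left, S9 carries a positive formal charge and O8 a negative one; the product is drawn with neither. C6 and C2 are the two alkyne carbons, and the three-atom unit C7, S9, O8 has C7 and O8 at its ends, so each end meets one alkyne carbon. C7 bears the cyanomethyl group, C6 the methyl group and C2 the furyl ring. In the product, C7, S9, O8, C6 and C2 make up a ring of five atoms.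

As drawn, from left to right, this step is a 1,3-dipolar cycloaddition of a sulfine (a thiocarbonyl oxide) to an alkyne.

At the saddle point the reacting atoms form a ring of five atoms. The saddle point and the minima on both sides were optimised at B3LYP-D3(BJ)/def2-SVP, and every other level is a single point on those geometries. How high is the barrier at the geometry's own level? How far does the number differ under other levels, and what becomes of the reaction energy? This discussion concerns these levels and this one saddle point alone.

The level is B3LYP-D3(BJ)/def2-SVP in the gas phase and the energies are given in electronic energy, unless something else is named; a barrier is counted from the separated molecules. For the saddle point of this step, the calculation finds a barrier in electronic energy above the separated molecules at B3LYP-D3(BJ)/def2-SVP in the gas phase that comes to 9.5 kcal/mol. The step as a whole has a reaction energy in electronic energy between the separate, relaxed molecules of the two sides at B3LYP-D3(BJ)/def2-SVP in the gas phase that comes to -67.0 kcal/mol.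

What does the barrier come to when the dispersion term is taken out of the energy? That single point carries a barrier in electronic energy above the separated molecules at B3LYP/def2-SVP//B3LYP-D3(BJ)/def2-SVP in the gas phase that comes to 19.0 kcal/mol. At B3LYP-D3(BJ)/def2-SVP, in electronic energy, the D3(BJ) dispersion term lowers the barrier, counted from the separated molecules, by 9.5 kcal/mol. For the step as a whole, this single point yields a reaction energy in electronic energy between the separate, relaxed molecules of the two sides at B3LYP/def2-SVP//B3LYP-D3(BJ)/def2-SVP in the gas phase that comes to -56.2 kcal/mol.

What of another functional, with the dispersion term kept and the basis set held? Its single point carries a barrier in electronic energy above the separated molecules at PBE0-D3(BJ)/def2-SVP//B3LYP-D3(BJ)/def2-SVP in the gas phase that comes to 9.0 kcal/mol. Set against B3LYP-D3(BJ)/def2-SVP, PBE0-D3(BJ)/def2-SVP//B3LYP-D3(BJ)/def2-SVP moves the barrier, counted from the separated molecules, by 0.5 kcal/mol, which counts as about the same, both in electronic energy in the gas phase. The step as a whole has a reaction energy in electronic energy between the separate, relaxed molecules of the two sides at PBE0-D3(BJ)/def2-SVP//B3LYP-D3(BJ)/def2-SVP in the gas phase that comes to -74.0 kcal/mol.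

And if that functional stays and the basis set is exchanged? This single point carries a barrier in electronic energy above the separated molecules at PBE0-D3(BJ)/def2-TZVP//B3LYP-D3(BJ)/def2-SVP in the gas phase that comes to 15.9 kcal/mol. Set against B3LYP-D3(BJ)/def2-SVP, PBE0-D3(BJ)/def2-TZVP//B3LYP-D3(BJ)/def2-SVP raises the barrier, counted from the separated molecules, by 6.4 kcal/mol, both in electronic energy in the gas phase. For the step as a whole, the calculation has a reaction energy in electronic energy between the separate, relaxed molecules of the two sides at PBE0-D3(BJ)/def2-TZVP//B3LYP-D3(BJ)/def2-SVP in the gas phase that comes to -56.9 kcal/mol.

One more functional remains, on the basis set of the geometry's own level: what does it give? Its single point carries a barrier in electronic energy above the separated molecules at ωB97X-D/def2-SVP//B3LYP-D3(BJ)/def2-SVP in the gas phase that comes to 14.6 kcal/mol. The step as a whole has a reaction energy in electronic energy between the separate, relaxed molecules of the two sides at ωB97X-D/def2-SVP//B3LYP-D3(BJ)/def2-SVP in the gas phase that comes to -71.4 kcal/mol. Set against B3LYP-D3(BJ)/def2-SVP, ωB97X-D/def2-SVP//B3LYP-D3(BJ)/def2-SVP raises the barrier, counted from the separated molecules, by 5.1 kcal/mol, both in electronic energy in the gas phase.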